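Question: for the step `CC(N[CH:7]([OH:6])[CH3:3])[C:4](C)=[O:9]>>CC(N[CH:7]=[O:6])[C:4](C)([OH:9])[CH3:3]`, how does the computed barrier differ among the levels applied to one set of optimised structures?

The bonds change within a ring of six reacting atoms at the saddle point: C3, C4, O9, H6, O6 and C7. In the reactant `C[C:4](=[O:9])C(C)N[CH:7]([CH3:3])[OH:6]`, C7 carries the hydroxyl group O6-H6, the methyl group C3 and the nitrogen, and the ketone carbon C4 stands two atoms beyond that nitrogen. The methyl carbon leaves C7 for the ketone carbon: C7-C3 breaks and C3-C4 forms. The hydroxyl hydrogen passes to the ketone oxygen in the same step: O6-H6 breaks and O9-H6 forms. Of the two carbon-oxygen bonds in the ring, C7-O6 rises to a double bond and C4-O9 drops to a single bond. The product `CC(N[CH:7]=[O:6])[C:4](C)([CH3:3])[OH:9]` therefore holds a formyl group on nitrogen and a tertiary alcohol at C4, which now bears two methyl groups.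

The saddle point and the minima on both sides of it were optimised at B3LYP-D3(BJ)/def2-SVP in the gas phase; every other level is a single point on those structures. Three things are open. How high is the barrier for moving a methyl group and a hydrogen through this ring? What does each of the other levels give for it? By how much does each differ from the geometry's own level?

As a convention, energies are given in electronic energy at B3LYP-D3(BJ)/def2-SVP in the gas phase, unless something else is named, and a barrier is counted from the minimum at the reactant end of the path. At the geometry's own level the step has a barrier in electronic energy above the minimum at the reactant end of the path at B3LYP-D3(BJ)/def2-SVP in the gas phase that comes to 59.7 kcal/mol. With the dispersion term left out, the calculation gives a barrier in electronic energy above the minimum at the reactant end of the path at B3LYP/def2-SVP//B3LYP-D3(BJ)/def2-SVP in the gas phase that comes to 62.0 kcal/mol. The next level in the series yields a barrier in electronic energy above the minimum at the reactant end of the path at M06-2X/def2-TZVP//B3LYP-D3(BJ)/def2-SVP in the gas phase that comes to 65.1 kcal/mol. The remaining level returns a barrier in electronic energy above the minimum at the reactant end of the path at ωB97M-V/def2-TZVP//B3LYP-D3(BJ)/def2-SVP in the gas phase that comes to 65.1 kcal/mol.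

The reaction energies are taken in the same order. The geometry's own level finds a -17.1 kcal/mol reaction energy in electronic energy between the minima at the two ends of the path at B3LYP-D3(BJ)/def2-SVP in the gas phase. Next stands a -16.4 kcal/mol reaction energy in electronic energy between the minima at the two ends of the path at B3LYP/def2-SVP//B3LYP-D3(BJ)/def2-SVP in the gas phase. Then comes a -16.8 kcal/mol reaction energy in electronic energy between the minima at the two ends of the path at M06-2X/def2-TZVP//B3LYP-D3(BJ)/def2-SVP in the gas phase. The series closes with a -16.7 kcal/mol reaction energy in electronic energy between the minima at the two ends of the path at ωB97M-V/def2-TZVP//B3LYP-D3(BJ)/def2-SVP in the gas phase.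

Now the shifts of the barrier. For the dispersion term, at B3LYP-D3(BJ)/def2-SVP, in electronic energy, the D3(BJ) dispersion term lowers the barrier, counted from the minimum at the reactant end of the path, by 2.3 kcal/mol. For the next level, going from B3LYP-D3(BJ)/def2-SVP to M06-2X/def2-TZVP//B3LYP-D3(BJ)/def2-SVP, in electronic energy in the gas phase, raises the barrier, counted from the minimum at the reactant end of the path, by 5.3 kcal/mol. Finally, going from B3LYP-D3(BJ)/def2-SVP to ωB97M-V/def2-TZVP//B3LYP-D3(BJ)/def2-SVP, in electronic energy in the gas phase, raises the barrier, counted from the minimum at the reactant end of the path, by 5.3 kcal/mol.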